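The hydroxymethyl member: `C=C/[CH:3]=[N+:8](/C)[O-:5].C[C:9](CO)=[CH2:2]>>C=C[C@H:3]1[N:8](C)[O:5][CH2:2][C@:9]1(C)CO`

The methoxy member: `C=C/[CH:3]=[N+:8](/C)[O-:5].CO[C:9](C)=[CH2:2]>>C=C[C@H:3]1[N:8](C)[O:5][CH2:2][C@:9]1(C)OC`

Each of the two reactions drawn here, read from left to right, is a 1,3-dipolar cycloaddition of a nitrone to an alkene.

Same in both: the nitrone. C3 is double-bonded to N8, N8 carries a methyl group and the formal plus charge, and O5 on N8 carries the formal minus charge. C3 also bears a vinyl group, untouched in the drawing. The alkene is built the same way in both as well: a methylene end, C2, double-bonded to C9, and a methyl group on C9.

Two bonds form, the same two in both members: C3-C9 and O5-C2. Nothing breaks as drawn. C3-N8 drops to a single bond; C9-C2 drops to a single bond.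

One group differs, and it stands on C9, an atom of the new C3-C9 bond. In the hydroxymethyl member the alkene is an allylic alcohol: C9 carries a hydroxymethyl group, its oxygen one carbon away from C9. In the methoxy member the alkene is an enol ether: C9 carries a methoxy group, its oxygen bonded straight to C9.

Each product is an isoxazolidine, a five-membered ring running O5, N8, C3, C9, C2. The vinyl group stays on C3, the methyl group on N8. C9 ends up with four carbon or oxygen neighbours: C3, C2, the methyl group and the varied group.

A gap is called only where it is larger than 1.0 kcal/mol; the geometries come from the gas phase for both media; both members' barriers are counted from the separated molecules; the kind of energy and the level stay the same throughout: electronic energy, at B3LYP-D3(BJ)/def2-SVP.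

The hydroxymethyl member's barrier stands at 14.2 kcal/mol and the methoxy member's at 20.4 kcal/mol in the gas phase; between the two lies a gap of 6.2 kcal/mol, the hydroxymethyl member being the lower.

In a conductor-like polarizable continuum model of acetonitrile the calculation gives 18.3 kcal/mol for the hydroxymethyl member and 24.6 kcal/mol for the methoxy member, a gap of 6.3 kcal/mol with the hydroxymethyl member as the lower.

Between the gas phase and the conductor-like model of acetonitrile the two barriers move by +4.1 kcal/mol (the hydroxymethyl member) and +4.2 kcal/mol (the methoxy member); the gap, the methoxy member's barrier less the hydroxymethyl member's, goes from +6.2 kcal/mol to +6.3 kcal/mol: a move of 0.1 kcal/mol.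

For the 348 pairs counted in this class, which 443 reactions make up, the same change of medium moves a barrier by 3.1 kcal/mol in the median and a pair's gap by 0.5 kcal/mol, sizes without sign; eight of ten gaps move by 1.0 kcal/mol or less; 252 of the pairs have a gap that is called in the gas phase: in the conductor-like model of acetonitrile the order is kept in 222 of these, turned round in 2 and too close to call in 28; this pair is one of those counted.

With a further pair of the class in view, the estimate of the gap in the conductor-like model of acetonitrile is the gap in the gas phase, to within 1.0 kcal/mol in eight cases of ten; against a gap's 0.5 kcal/mol, a barrier's own median move is 3.1 kcal/mol: twice as much or more; the 1.0 kcal/mol comes from the spread of the gaps' moves and says nothing of the error of the continuum model.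

The gap of this pair moves by 0.1 kcal/mol, which lies within the 1.0 kcal/mol that covers eight cases of ten; the pair's order holds: the hydroxymethyl member has the lower barrier in the gas phase and in the conductor-like model of acetonitrile.

How often such an estimate holds was counted on some computed cases of the class; for further cases it may hold less often.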